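`CC(C)[N:4]=[N+:6]=[N-:8].NC(=O)[CH:7]=[CH2:5]`

What has to be made and broken between N4, N8, C5 and C7 in `CC(C)[N:4]=[N+:6]=[N-:8].NC(=O)[CH:7]=[CH2:5]>>CC(C)[N:4]1[N:6]=[N:8][C@H:7](C(N)=O)[CH2:5]1`? The step drawn here, read from left to right, is a 1,3-dipolar cycloaddition of an azide to an alkene. Look at the left side with me. You have a chain of three nitrogens, N4, N6 and N8, and N4 carries an isopropyl group, whose central carbon bears two methyl groups and one hydrogen. N6 has the formal positive charge and N8 the formal negative one. The partner is acrylamide, with C5 and C7 joined by a double bond: C5 is a methylene end, and C7 has one hydrogen and a carboxamide group. What is new on the right? Two bonds form, N4-C5 and N8-C7. And what is gone? No bond breaks outright. N4-N6 drops to a single bond, and C5-C7 drops to a single bond. What do you have on the product side? One molecule, with a ring of five atoms: N4, N6, N8, C7 and C5. The ring has its double bond between N6 and N8, and both formal charges are gone. C7 is a stereocentre, drawn as one configuration, with N8, C5, its hydrogen and the carboxamide group around it.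

Reaction energies are differences between the separate, relaxed molecules of the two sides; the geometries come from B3LYP-D3(BJ)/def2-SVP and stay the same at both levels; all energies are electronic energies in the gas phase. The reaction energy of this step is -30.9 kcal/mol at B3LYP-D3(BJ)/def2-SVP, -32.6 kcal/mol at ωB97M-V/def2-TZVP, a shift of -1.7 kcal/mol. Within the class, over 636 counted steps, the same change of level shifts the reaction energy by -2.8 kcal/mol in the median, by -3.9 kcal/mol to -1.6 kcal/mol in eight of ten; among those counted, this step lies inside that span. On a further step of the class, the reaction energy at ωB97M-V/def2-TZVP is estimated as the one at B3LYP-D3(BJ)/def2-SVP less 2.8 kcal/mol; 1.2 kcal/mol is the margin (how far that span reaches from its median); that margin is on the change of level alone. Applied to this step, the rule turns -30.9 kcal/mol into -33.7 kcal/mol (less 2.8 kcal/mol); the value computed at ωB97M-V/def2-TZVP is -32.6 kcal/mol; the difference, 1.1 kcal/mol, is inside the margin.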